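As drawn, `C[B@H-:3](c1ccc(F)cc1)[N+:8](C)=[CH2:7]>>C[B:3](c1ccc(F)cc1)[N:8](C)[CH3:7]` places three groups besides nitrogen on boron B3: a methyl group, a fluorophenyl ring and the hydrogen H3. Next to boron stands N8, which carries a methyl group of its own and a double bond to the methylene carbon C7. The left-hand structure has a formal negative charge on B3 and a formal positive charge on N8. The right-hand structure has neither charge. Read across the arrow, the new bond H3-C7 forms and B3-H3 breaks, and C7-N8 drops to a single bond. The methylene end thus becomes a third methyl group in the molecule.

The step drawn here, read from left to right, is a hydride shift from boron to carbon in the Lewis adduct of a borane and an imine. The step starts from the Lewis adduct of the borane and the imine, and the B-N bond stays; the saddle point and the path are computed here for that adduct alone, in the gas phase.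

Several things remain open at this point. How high is the saddle point between these two ends? From which point is that height counted, and does the number change with that point? Does it stay put when the level of theory changes and the structures do not? And where does the step end in energy?

Answering these takes a convention for the energies. The setting, unless another is named: electronic energy, ωB97M-V/def2-TZVP//B3LYP-D3(BJ)/def2-SVP, the gas phase, with a barrier measured from the reactant at its lowest located minimum.

In the calculation, the saddle point carries a barrier that comes to 29.2 kcal/mol in electronic energy above the reactant at its lowest located minimum at ωB97M-V/def2-TZVP//B3LYP-D3(BJ)/def2-SVP in the gas phase. That answer depends on a choice of zero, and this path offers a second one, the minimum at which it actually begins. From that starting point, the step has a barrier that comes to 28.7 kcal/mol in electronic energy above the minimum at the reactant end of the path at ωB97M-V/def2-TZVP//B3LYP-D3(BJ)/def2-SVP in the gas phase.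

The next matter is the level of theory, with the geometries held fixed. Keeping the structures of the saddle point and of the minima on both sides as B3LYP-D3(BJ)/def2-SVP gave them, the barrier in electronic energy above the reactant at its lowest located minimum in the gas phase is 30.0 kcal/mol at B3LYP-D3(BJ)/def2-SVP, 30.3 kcal/mol at B3LYP-D3(BJ)/def2-TZVP, 30.1 kcal/mol at M06-2X/6-311+G(d,p), 29.6 kcal/mol at ωB97X-D/6-311+G(d,p) and 29.2 kcal/mol at ωB97M-V/def2-TZVP. Each alternative can then be compared with the level that produced the structures. First, set against B3LYP-D3(BJ)/def2-SVP, B3LYP-D3(BJ)/def2-TZVP//B3LYP-D3(BJ)/def2-SVP moves the barrier, counted from the reactant at its lowest located minimum, by 0.3 kcal/mol: the two values count as about the same; both barriers are in electronic energy in the gas phase. Next, set against B3LYP-D3(BJ)/def2-SVP, M06-2X/6-311+G(d,p)//B3LYP-D3(BJ)/def2-SVP moves the barrier, counted from the reactant at its lowest located minimum, by 0.1 kcal/mol: the two values count as about the same; both barriers are in electronic energy in the gas phase. Last, set against B3LYP-D3(BJ)/def2-SVP, ωB97X-D/6-311+G(d,p)//B3LYP-D3(BJ)/def2-SVP moves the barrier, counted from the reactant at its lowest located minimum, by 0.4 kcal/mol: the two values count as about the same; both barriers are in electronic energy in the gas phase.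

That leaves the far end of the path. In the product `C[B:3](c1ccc(F)cc1)[N:8](C)[CH3:7]`, N8 carries two methyl groups, and B3 has three neighbours: its methyl group, the fluorophenyl ring and N8. The step shows a -32.3 kcal/mol reaction energy in electronic energy between the minima at the two ends of the path at ωB97M-V/def2-TZVP//B3LYP-D3(BJ)/def2-SVP in the gas phase. The geometry's own level gives a -32.9 kcal/mol reaction energy in electronic energy between the minima at the two ends of the path at B3LYP-D3(BJ)/def2-SVP in the gas phase.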